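`CC(C)(C(=O)O)[CH2:9][CH:3]=O`

The bonds to be made and broken here, H9-H3 on the one hand, C9-H9 and C3-H3 on the other, take their names from the labelled carbons in the reaction `CC(C)(C(=O)O)[CH2:9][CH:3]=O>>CC(C)(C(=O)O)[CH:9]=[C:3]=O.[H][H]`. In this step a hydrogen-hydrogen bond forms, two carbon-hydrogen bonds break and a carbon-carbon single bond becomes a double bond; the steps of its class, steps that start from one molecule, taken from two public data sets and computed anew, all share this pattern of bonds between the same elements. Membership goes by the changing bonds and by which of them share an atom, not by what else the molecule bears; the largest member has 9 non-hydrogen atoms.

The reactant `CC(C)([CH2:9][CH:3]=O)C(=O)O` is one open-chain molecule, a chain of four carbons with a carboxylic acid group at one end and an aldehyde group at the other. The carbon next to the acid carbon is quaternary: it bears two methyl groups, the acid group and C9. C9 is a methylene carbon, bearing H9, a second hydrogen, the quaternary carbon and C3. C3 is the aldehyde carbon, bearing H3, a doubly bonded oxygen and C9. H3 and H9 stand on adjacent carbons, one at each end of C9-C3. At the aldehyde carbon C3-H3 breaks, and at the methylene carbon C9-H9 breaks. H3 and H9 are joined by the new bond H9-H3, which makes the dihydrogen molecule `[H][H]` one of the two products. At the saddle point the reacting atoms C9, C3, H3 and H9 form a ring of four atoms. C9-C3 rises to a double bond. The other product, `CC(C)([CH:9]=[C:3]=O)C(=O)O`, is a ketene: two double bonds meet at C3, one to C9 and one to oxygen, and C9 now bears one hydrogen.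

In this class one molecule passes through the saddle point; its barriers here are measured from the minimum at the reactant end of the path, at B3LYP-D3(BJ)/def2-SVP, on that level's own geometries and harmonic frequencies, the gas ideal at 1 atm, 298.15 K. Three terms lead from the electronic barrier to the free energy of activation: zero-point energy, thermal enthalpy, and minus the temperature times the entropy, each as a change. In electronic energy the barrier is 78.4 kcal/mol, in free energy 72.5 kcal/mol: this step's correction comes to -5.9 kcal/mol. The class is counted over 87 steps: their median correction is -6.6 kcal/mol, and four in five of them fall between -7.8 kcal/mol and -5.6 kcal/mol; the step told here lies inside that range. Taking 6.6 kcal/mol off the electronic barrier of each of these steps gave the one in free energy to within 1.2 kcal/mol in at least four cases in five: the margin to keep. On this step the rule predicts 71.8 kcal/mol, the calculation finds 72.5 kcal/mol, 0.7 kcal/mol away, inside the margin.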